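`C[BH-:7](C)[O+:1]=[CH:5]C1CCC1`

A: H7-C5 has to form and B7-H7 has to break in `C[BH-:7](C)[O+:1]=[CH:5]C1CCC1>>C[B:7](C)[O:1][CH2:5]C1CCC1`.

B: Read me the atoms around those two bonds, starting with the left side.

A: On the left, B7 holds two methyl groups, H7 and O1, and it carries the formal negative charge. O1 carries the formal positive charge and is joined to C5 by a double bond. C5 holds one hydrogen and a carbon ring. That ring has four members.

B: Now the right side.

A: Both formal charges are gone. B7 holds two methyl groups and O1, three bonds in all. C5 holds two hydrogens, the ring and O1, and C5-O1 drops to a single bond.

B: Then H7 stays inside one molecule.

A: Yes. B7 and C5 are linked through O1 on both sides, so H7 passes between two atoms of the same species. The methyl groups and the ring are drawn alike on both sides. As drawn, from left to right, this step is a hydride shift from boron to carbon in the Lewis adduct of a borane and a carbonyl compound.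

B: Let us follow the path, then. What do the energies refer to?

A: What follows is electronic energy at B3LYP-D3(BJ)/def2-SVP in the gas phase wherever nothing else is named, with each barrier counted from the minimum at the reactant end of the path.

B: And the bond orders?

A: Bond orders are Wiberg bond orders in the IAO basis and charges are IAO charges.

B: Take H7 with its two partners, B7 and C5. Where does it stand near the start of the stretch?

A: At 1% of the stretch of the path in which the bonds change the electronic energy at B3LYP-D3(BJ)/def2-SVP in the gas phase is 10.2 kcal/mol above the minimum at the reactant end of the path, with H7-C5 at 2.13 Å (bond order 0.04), B7-H7 at 1.23 Å (0.88).

B: Where does the transition state lie?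

A: The transition state lies at 19% of the stretch of the path in which the bonds change.

B: How high is it?

A: The calculation gives a 10.9 kcal/mol barrier in electronic energy above the minimum at the reactant end of the path at B3LYP-D3(BJ)/def2-SVP in the gas phase. Beside it stands a 10.0 kcal/mol barrier in electronic energy above the minimum at the reactant end of the path at ωB97M-V/def2-TZVP//B3LYP-D3(BJ)/def2-SVP in the gas phase.

B: How far have the bond changes come at the transition state?

A: Judged by how far the bond changes have come at the transition state, 13% on average (under 40% early, over 60% late), the transition state is early; the per cent of the stretch says where it lies on the way, which is another measure. Along the path the bonds change in one stage.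

B: Now look at C5 as it takes up H7. Where do H7-C5 and B7-H7 stand next?

A: At 73% of the stretch of the path in which the bonds change the electronic energy at B3LYP-D3(BJ)/def2-SVP in the gas phase is 14.3 kcal/mol below the minimum at the reactant end of the path, with H7-C5 at 1.15 Å (bond order 0.76), B7-H7 at 1.67 Å (0.14). At 73% of that stretch the path is not yet at its end: the energy there lies 31.5 kcal/mol above the minimum at the product end of the path. The step has a reaction energy of -45.8 kcal/mol in electronic energy between the minima at the two ends of the path at B3LYP-D3(BJ)/def2-SVP in the gas phase.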